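I start with what the forecaster could see. It had the structures, the bonds that change, the level, the medium and the question. It had no number of the calculation. I take the same position and read the drawing.

The step as drawn is `FC(F)(F)/[CH:1]=[CH:5]/[CH:2]=[CH2:4].c1coc(C[CH:9]=[O:8])c1>>FC(F)(F)[C@H:1]1[CH:5]=[CH:2][CH2:4][C@@H:9](Cc2ccco2)[O:8]1`.

The step drawn here, read from left to right, is a hetero-Diels-Alder reaction of a diene with a heterodienophile.

Partner A is `[CH2:4]=[CH:2]/[CH:5]=[CH:1]/C(F)(F)F`, which bears C1, C2, C4 and C5, and partner B is `[O:8]=[CH:9]Cc1ccco1`, which bears O8 and C9.

I read the atoms in order. C1 carries the trifluoromethyl group. C4 is the open methylene end of partner A. C9 is the carbonyl carbon of partner B, and it carries the furylmethyl arm. Two bonds form: C4-C9 and C1-O8. The chain of partner A and the carbonyl of partner B join up, so a six-membered ring closes through C1, C5, C2, C4, C9 and O8. C5-C1 drops to a single bond. C4-C2 drops to a single bond. C2-C5 rises to a double bond. C9-O8 drops to a single bond. The furan ring stays as drawn. The path in question is endo. That is all the drawing gives me, so I move on to the forecast.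

The forecaster reasoned that the trifluoromethyl group would lower the occupied frontier orbital of the diene. It judged the aldehyde to be only mildly activated. It also expected the oxygen lone pairs to oppose attack. It concluded that the barrier should stand above that of a matching all-carbon pair.

The forecaster then turned to the two forming bonds. It expected C4-C9 to have the better orbital match and to be the shorter bond. The forecaster reasoned that C1-O8 would stay longer since C1 carried an electron-poor group. It also assumed that bonding to a carbonyl oxygen would come late. The forecaster expected a moderately exothermic step with both forming bonds still stretched. It concluded that the transition state would be central.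

Now I take up the calculation, geometry before energy. The optimised saddle point has C4-C9 at 2.03 Å at the transition state. The forecast of 2.10 Å for C4-C9 is 0.07 Å longer than the calculated value and counts as a hit.

The second forming bond comes next, and the same structure has C1-O8 at 2.02 Å. On this carbon-oxygen distance, the forecast of 2.50 Å for C1-O8 is 0.48 Å longer than the calculated value.

For scale, I want the finished bonds as well. The path ends with C4-C9 at 1.53 Å at the product end of the path and C1-O8 at 1.41 Å.

Next comes the energy, and I fix the convention once. Unless something else is named, an energy here is an electronic energy at ωB97M-V/def2-TZVP on geometries from B3LYP-D3(BJ)/def2-SVP in the gas phase and a barrier is counted from the separated molecules.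

What does the saddle point cost, split by partner? The 27.5 kcal/mol of electronic energy to distort partner A, the 15.3 kcal/mol of electronic energy to distort partner B and the electronic interaction energy of -23.4 kcal/mol between them add up to the barrier of 19.4 kcal/mol in electronic energy above the separated molecules at B3LYP-D3(BJ)/def2-SVP in the gas phase.

How high is the step itself? The calculation puts it at a barrier of 24.5 kcal/mol at ωB97M-V/def2-TZVP//B3LYP-D3(BJ)/def2-SVP in the gas phase, in electronic energy, above the separated molecules. The blind forecast of 24.0 kcal/mol for the barrier in electronic energy above the separated molecules at ωB97M-V/def2-TZVP//B3LYP-D3(BJ)/def2-SVP in the gas phase lies 0.5 kcal/mol under the calculated value and counts as a hit.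

I turn to the frontier orbitals. Which pair lies closer? The gap from the HOMO of partner B to the LUMO of partner A at B3LYP-D3(BJ)/def2-SVP, 4.6 eV, is smaller than the gap from the HOMO of partner A to the LUMO of partner B at B3LYP-D3(BJ)/def2-SVP, 6.2 eV.

Which way does charge move? I need the definitions for that. By bond order is meant the Wiberg bond order in the IAO basis, by charge the IAO charge, at B3LYP-D3(BJ)/def2-SVP.

Partner A has given up 0.17 e of charge at the transition state, and partner B has taken up 0.17 e of charge at the transition state.

Now atom by atom, each one set beside its own starting value. At the oxygen end of the new ring, I place -0.20 e on C1 at the reactant end of the path next to -0.05 e on C1 at the transition state. At the carbonyl carbon, I place 0.28 e on C9 at the reactant end of the path next to 0.17 e on C9 at the transition state.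

Last come the bonds themselves, all at the saddle point. The two new links show C4-C9 with a bond order of 0.48 and C1-O8 with a bond order of 0.36. The chain of partner A shows C2-C5 with a bond order of 1.42, C4-C2 with a bond order of 1.40 and C5-C1 with a bond order of 1.45. The carbonyl of partner B shows C9-O8 with a bond order of 1.43.

How far have the new bonds come? C4-C9 stands at 48% of its change in bond order, and C1-O8 stands at 36% of its change in bond order. On average the two forming bonds stand at 42% of their change in bond order.

The blind forecast that the transition state would be central holds: the saddle point is central.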